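Here is the step on the board: `[H]/[N:3]=[CH:7]/C(=C)O[C:1](=O)[CH3:8]>>C=C1O[C:1](=O)[NH:3][CH:7]1[CH3:8]`. The forecaster thought of this as one concerted cyclization coupled to a methyl shift from carbon to carbon. It reasoned that the imine nitrogen N3 would attack the carbonyl carbon C1 and that C8 would leave C1 for the imine carbon C7.

Now read the structures with me. What can you see with no computer at hand? In the reactant, N3 is double-bonded to C7. C7 is joined to the carbon that bears the methylene end, and that carbon is linked through an oxygen to C1, which carries the carbonyl oxygen and the methyl carbon C8. In the product you count a five-membered ring of C1, N3, C7, the carbon with the methylene end and the ring oxygen, and C8 now stands on C7. So C1-N3 and C8-C7 form, C8-C1 breaks, and C7-N3 drops to a single bond.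

How costly did the forecaster think this would be? It argued that attack on C1 should make C7 a good acceptor for the migrating group. The forecaster judged a methyl group to be a poor migrating group that would lack the orbitals to stabilize a bridging position. It reasoned that the terminus would be a neutral imine carbon and no full carbocation. The ring closure should lower that cost only modestly.

And the saddle point? The forecaster pictured the methyl roughly midway between C1 and C7. It expected C8-C1 to be the shorter of the two partial bonds because the carbonyl carbon should still be mostly intact and the imine carbon should have only begun to pyramidalize. It assumed that bond breaking and forming would be about equally advanced, so the transition state should be central.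

Now you can turn to the calculation. Energies are given in electronic energy at ωB97M-V/def2-TZVP//B3LYP-D3(BJ)/def2-SVP in the gas phase, unless something else is named, and a barrier is counted from the minimum at the reactant end of the path. Take the overall balance: this step comes with a reaction energy in electronic energy between the minima at the two ends of the path at ωB97M-V/def2-TZVP//B3LYP-D3(BJ)/def2-SVP in the gas phase that comes to -28.0 kcal/mol. And the climb itself? The calculation arrives at an 83.0 kcal/mol barrier in electronic energy above the minimum at the reactant end of the path at ωB97M-V/def2-TZVP//B3LYP-D3(BJ)/def2-SVP in the gas phase. The blind forecast of 45.0 kcal/mol for the barrier in electronic energy above the minimum at the reactant end of the path at ωB97M-V/def2-TZVP//B3LYP-D3(BJ)/def2-SVP in the gas phase came out 38.0 kcal/mol too low.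

Look next at the migrating methyl. On the bond being broken, the optimised structures show a C8-C1 distance of 1.51 Å at the reactant end of the path and a C8-C1 distance of 2.09 Å at the transition state. The forecast of 2.05 Å for C8-C1 came out 0.04 Å too short, which counts as a hit. On the receiving side, you find a C8-C7 distance of 1.53 Å at the product end of the path and a C8-C7 distance of 2.47 Å at the transition state. The forecast of 2.15 Å for C8-C7 came out 0.32 Å too short. What about the ring bond to nitrogen? There the computed geometry has a C1-N3 distance of 1.53 Å and a C1-N3 distance of 1.37 Å at the product end of the path.

How far has each bond come? By bond order is meant the Wiberg bond order in the IAO basis, by charge the IAO charge, at B3LYP-D3(BJ)/def2-SVP. The bond order of C8-C7 at the transition state, 0.23, is smaller than that of C1-N3, 0.79. Beside them stand a bond order of 0.42 for C8-C1 at the transition state and a bond order of 1.35 for C7-N3. And the charges? For the migrating carbon, set C8 with a charge of -0.46 e at the reactant end of the path beside C8 with a charge of -0.62 e at the transition state. For the nitrogen, set N3 with a charge of -0.41 e at the reactant end of the path beside N3 with a charge of -0.33 e at the transition state.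

Now put the bonds on a common scale. C8-C7 stands at 23% of its change in bond order, while C1-N3 stands at 68% of its change in bond order. C8-C1 stands at 59% of its change in bond order. For the methyl, then, bond breaking runs ahead of bond forming, where the forecaster had assumed they would be about equally advanced. At the transition state, C1-N3 is further along than C8-C7. On average the three forming and breaking bonds stand at 50% of their change in bond order at the transition state, with a synchronicity of 0.73 at the transition state. The path runs in one stage. As to the place of the saddle point on the path, the blind forecast that the transition state would be central holds: the saddle point is central.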